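A: On seeing `NOC1=NC=C(O)C1` and `NOC12CC1(O)C=N2`, the forecaster thought of a four-electron ring closure. The two ends of a conjugated chain are to be joined.

B: Which chain, read off the drawing?

A: In `NO[C:2]1=[N:3][CH:6]=[C:4](O)C1` the chain runs from C2 over N3 and C6 to C4. C2 bears the aminooxy group and C4 the hydroxyl group. A methylene carbon links C2 and C4 on the other side, so the reactant is a five-membered ring.

B: And the bonds that change?

A: C2-C4 forms. As drawn, C2-N3 drops to a single bond, C6-N3 rises to a double bond, and C4-C6 drops to a single bond. The product `NO[C:2]12C[C:4]1(O)[CH:6]=[N:3]2` is bicyclic, with a three-membered ring and a four-membered ring sharing the C2-C4 edge.

B: How did the reasoning go from there?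

A: The forecaster reasoned that an open chain could twist its ends past each other. It reasoned that the small ring would allow only the mode in which both ends turn toward the same face. That mode was thought to be the unfavourable one for four electrons, so the forecaster expected a phase mismatch at the transition state.

B: What about the two ends of the path?

A: The forecaster argued that the reactant would profit from conjugation of the imine with the enol and with the aminooxy lone pairs. The oxygen substituents were expected to help the reactant more than the product. The forecaster concluded that the product should lie well above the reactant.

B: And the position of the saddle point?

A: From an uphill step the forecaster inferred that the transition state should be product-like and late. The new bond was expected to be fairly short already, and the double bonds would be largely relocated.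

B: Then the geometry. What does the optimised saddle point look like?

A: The reacting atoms C2 and C4 form a ring of three atoms with the bridging carbon, and the mode along the path has a single imaginary frequency of 396i cm-1. The structure shows a C2-C4 distance of 1.83 Å at the transition state, to be set beside a C2-C4 distance of 1.51 Å at the product end of the path. On that distance, the blind forecast of 2.05 Å for C2-C4 at the transition state was 0.22 Å too long.

B: How far have the bonds come? Define the terms.

A: Here, by bond order is meant the Wiberg bond order in the IAO basis, by charge the IAO charge, at B3LYP-D3(BJ)/def2-SVP. The new bond has a bond order of 0.46 for C2-C4 at the transition state. Along the chain the calculation finds a bond order of 1.04 for C2-N3, a bond order of 1.56 for C6-N3 and a bond order of 1.20 for C4-C6.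

B: Is there a measure of progress for the new bond?

A: Yes: C2-C4 has made 48% of its change in bond order. Also, the path has a single stage.

B: Which places the saddle point where?

A: The blind forecast that the transition state would be late does not hold: the transition state is central.

B: Do the charges on the two joining carbons move?

A: The reactant has C2 with a charge of 0.33 e at the reactant end of the path and C4 with a charge of 0.17 e. At the saddle point they are C2 with a charge of 0.40 e at the transition state and C4 with a charge of 0.05 e.

B: Now the energies. Convention, please.

A: Throughout, energies are given in electronic energy at ωB97M-V/def2-TZVP//B3LYP-D3(BJ)/def2-SVP in the gas phase, unless something else is named, and a barrier is counted from the minimum at the reactant end of the path. The product side comes with a reaction energy of 58.6 kcal/mol in electronic energy between the minima at the two ends of the path at ωB97M-V/def2-TZVP//B3LYP-D3(BJ)/def2-SVP in the gas phase.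

B: How high is the climb, and do other functionals say something else?

A: One single-point check yields a barrier of 72.7 kcal/mol in electronic energy above the minimum at the reactant end of the path at M06-2X/def2-TZVP//B3LYP-D3(BJ)/def2-SVP in the gas phase. The geometry's own level has a barrier of 75.5 kcal/mol in electronic energy above the minimum at the reactant end of the path at B3LYP-D3(BJ)/def2-SVP in the gas phase. The reference value is a barrier of 73.2 kcal/mol in electronic energy above the minimum at the reactant end of the path at ωB97M-V/def2-TZVP//B3LYP-D3(BJ)/def2-SVP in the gas phase.

B: And against that?

A: For the height, the blind forecast of 49.0 kcal/mol for the barrier in electronic energy above the minimum at the reactant end of the path at ωB97M-V/def2-TZVP//B3LYP-D3(BJ)/def2-SVP in the gas phase was 24.2 kcal/mol too low.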